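Let us begin with what you can read off the drawing: `COC(=O)[CH:2]=[N+:5]=[N-:1].c1cc(C[C:3]#[CH:6])co1>>COC(=O)[C@@H:2]1[N:5]=[N:1][CH:6]=[C:3]1Cc1ccoc1`. Here C2 is the carbon of the diazo unit, N5 is the middle nitrogen, and N1 is the terminal one. On the other partner, `[CH:6]#[C:3]Cc1ccoc1`, C6 is the terminal alkyne carbon, and C3 is the inner one, carrying the methylene group with its furan ring. Two bonds form, C2-C3 and N1-C6, and they close a ring of five atoms. What is changed? Only the group on C2, an atom that gains a bond. In one member it is methoxycarbonyl, in `COC(=O)C=[N+]=[N-]`, and in the other it is ethyl, in `CCC=[N+]=[N-]`.

What would you expect from these structures alone? The forecaster reasoned that the alkyne would behave as a close to neutral partner. It reasoned that the main interaction would be the occupied frontier orbital of the dipole with the empty orbital of the alkyne. The forecaster expected the ester group to weaken that interaction by lowering the occupied orbital. It thought that ethyl would raise the same orbital. The forecaster argued that the conjugation of the ester would be partly given up as C2 pyramidalised, which would add to the barrier. The forecaster concluded that the ethyl member would have the lower barrier, and it guessed a size for the gap between the two.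

The setting, unless another is named: electronic energy, ωB97M-V/def2-TZVP//B3LYP-D3(BJ)/def2-SVP, the gas phase, with a barrier measured from the separated molecules. The blind forecast that the ethyl member would have the lower barrier holds: the barrier in electronic energy above the separated molecules at ωB97M-V/def2-TZVP//B3LYP-D3(BJ)/def2-SVP in the gas phase for the ethyl member, 12.8 kcal/mol, is lower than that for the methoxycarbonyl member, 18.5 kcal/mol. On the size of the gap, the blind forecast of 3.0 kcal/mol for the gap by which the ethyl member would lie below the other, both barriers taken in electronic energy above the separated molecules at ωB97M-V/def2-TZVP//B3LYP-D3(BJ)/def2-SVP in the gas phase, came out 2.7 kcal/mol too small. Between the two members, the barrier in electronic energy above the separated molecules at ωB97M-V/def2-TZVP//B3LYP-D3(BJ)/def2-SVP in the gas phase of the ethyl member lies 5.7 kcal/mol below that of the methoxycarbonyl member. Beside that stands a second pair of numbers: the barrier in electronic energy above the separated molecules at B3LYP-D3(BJ)/def2-SVP in the gas phase for the ethyl member, 9.2 kcal/mol, is lower than that for the methoxycarbonyl member, 13.4 kcal/mol.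

Now open the two transition states, and begin at C2, the atom that carries the change. By bond order is meant the Wiberg bond order in the IAO basis, by charge the IAO charge, at B3LYP-D3(BJ)/def2-SVP. What do you find at C2-C3? The two members are about the same in the C2-C3 distance and the charge on C6, all at the transition state. The other new bond is N1-C6. How long is it in each member? N1-C6 at the transition state of the methoxycarbonyl member, 2.21 Å, is shorter than that bond at the transition state of the ethyl member, 2.32 Å. And where on the path do these saddle points stand? The transition state is early in both members.

Turn to the charges, and look at C2 itself: the charge on C2 at the transition state of the methoxycarbonyl member, -0.18 e, is more negative than that at the transition state of the ethyl member, -0.14 e. The alkyne carbon that meets C2 is C3, and here the charge on C3 at the transition state of the methoxycarbonyl member, -0.04 e, is more positive than that at the transition state of the ethyl member, -0.07 e. Where does the step end? The reaction energy in electronic energy between the separate, relaxed molecules of the two sides at ωB97M-V/def2-TZVP//B3LYP-D3(BJ)/def2-SVP in the gas phase for the ethyl member, -60.4 kcal/mol, is lower than that for the methoxycarbonyl member, -49.8 kcal/mol.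

Now N1, the nitrogen that bonds to C6. The charge on N1 at the transition state of the methoxycarbonyl member, -0.05 e, is more positive than that at the transition state of the ethyl member, -0.11 e. Does the charge on N1 at the transition state go along with the barrier?

In this pair the lower barrier in electronic energy above the separated molecules at ωB97M-V/def2-TZVP//B3LYP-D3(BJ)/def2-SVP in the gas phase goes with the more negative charge on N1 at the transition state.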